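In `CO[C:7](=[O:3])[CH-:6][N+:2]#[C:8]C(C)C>>CO[c:7]1[o:3][c:8](C(C)C)[n:2][cH:6]1`, the bond to make is C8-O3, and no bond has to break. As drawn, from left to right, this step is a ring closure of a C-acyl nitrile ylide to an oxazole.

The reactant is an open chain with a formal minus charge on C6 and a formal plus charge on N2. C6 bears one hydrogen and links the ester carbon C7 to N2. C7 bears a methoxy group and the carbonyl oxygen O3. N2 is triple-bonded to C8, and C8 bears an isopropyl group. The new C8-O3 bond joins the carbonyl oxygen to the carbon of that triple bond. The product has a five-membered ring of one oxygen, one nitrogen and three carbons, and it carries no formal charge. In that ring, O3 stands between C7 and C8, and N2 stands between C8 and C6. Written with localised bonds, the ring has two double bonds. C7-O3 drops to a single bond. C6-C7 rises to a double bond. C8-N2, triple in the reactant, is a double bond in the product.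

A barrier is counted from the reactant at its lowest located minimum; the barriers told here are electronic energies, all at B3LYP-D3(BJ)/def2-SVP; the geometries are those optimised in the gas phase, and a solvent model enters by single-point energies on them. The barrier of this step is 7.1 kcal/mol in the gas phase, 7.8 kcal/mol in a conductor-like polarizable continuum model of toluene: the change of medium shifts the barrier by +0.7 kcal/mol. In the class as counted, 38 steps, the median shift of the barrier is +0.6 kcal/mol; eight of ten lie between +0.3 kcal/mol and +0.9 kcal/mol; this step is one of the counted; it lies within that span. Should a further step of the class come up, its barrier in the gas phase plus 0.6 kcal/mol stands for the one in the conductor-like model of toluene, plus or minus 0.3 kcal/mol (so far does the span reach from its median); the margin speaks of the shift alone and leaves open whether the continuum model is right. Worked through for this step, 7.1 kcal/mol plus 0.6 kcal/mol equals 7.7 kcal/mol; the barrier computed in the conductor-like model of toluene is 7.8 kcal/mol, a distance of 0.1 kcal/mol, inside the margin; without the 0.6 kcal/mol of the rule the gap is 0.7 kcal/mol.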